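`CC(C)[C:6]#[N+:8][C-:2](C)[C:9](C)=[O:5]`

On the left of the board we have an isopropyl group on C6, a methyl group on C2 and, on C9, a methyl group beside the carbonyl oxygen O5: `CC(C)[C:6]#[N+:8][C-:2](C)[C:9](C)=[O:5]>>CC(C)[c:6]1[o:5][c:9](C)[c:2](C)[n:8]1`. As drawn, from left to right, this step is a ring closure of a C-acyl nitrile ylide to an oxazole.

Let us read the drawing slowly. C6 carries its isopropyl group and is triply bonded to N8, which bears the formal plus charge. N8 is joined to C2, which bears the formal minus charge and its methyl group. C2 is joined to C9, and C9 holds the other methyl group and the double bond to O5. On the right, all of these atoms sit in one five-membered ring, with O5 between C6 and C9, and N8 between C6 and C2. The drawing has one new bond, C6-O5, and it closes the ring. C9-O5 drops to a single bond, C6-N8 drops to a double bond, and C2-C9 rises to a double bond. N8 stays bonded to both C6 and C2, and the product carries no formal charges.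

What do we ask of this step? How high is the barrier on the way to C6-O5? What is the reaction energy? And how far do those numbers differ from one level of theory to another?

The saddle point and the minima on both sides were optimised at B3LYP-D3(BJ)/def2-SVP, the geometry's own level, and each other level we look at is a single point on those geometries. The setting, unless another is named: electronic energy, B3LYP-D3(BJ)/def2-SVP, the gas phase, with a barrier measured from the reactant at its lowest located minimum.

For this step the calculation gives a barrier that comes to 1.6 kcal/mol above the reactant at its lowest located minimum, in electronic energy at B3LYP-D3(BJ)/def2-SVP in the gas phase. Next to it we write a -42.6 kcal/mol reaction energy between the reactant and the product, each at its lowest located minimum, in electronic energy at B3LYP-D3(BJ)/def2-SVP in the gas phase.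

Now we go through the other levels one at a time: M06-2X/def2-TZVP to begin with, then ωB97X-D/def2-SVP and ωB97X-D/def2-TZVP, one basis set after the other.

What goes on the board for the first of these? On those geometries we find a barrier that comes to 2.4 kcal/mol above the reactant at its lowest located minimum, in electronic energy at M06-2X/def2-TZVP//B3LYP-D3(BJ)/def2-SVP in the gas phase. For the whole step we note a -49.5 kcal/mol reaction energy between the reactant and the product, each at its lowest located minimum, in electronic energy at M06-2X/def2-TZVP//B3LYP-D3(BJ)/def2-SVP in the gas phase. From B3LYP-D3(BJ)/def2-SVP to M06-2X/def2-TZVP//B3LYP-D3(BJ)/def2-SVP the barrier, counted from the reactant at its lowest located minimum, moves by 0.8 kcal/mol: the two values count as about the same; both barriers are in electronic energy in the gas phase.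

Let us turn to ωB97X-D/def2-SVP. Here we write down a barrier that comes to 1.5 kcal/mol above the reactant at its lowest located minimum, in electronic energy at ωB97X-D/def2-SVP//B3LYP-D3(BJ)/def2-SVP in the gas phase. The step as a whole carries a -50.0 kcal/mol reaction energy between the reactant and the product, each at its lowest located minimum, in electronic energy at ωB97X-D/def2-SVP//B3LYP-D3(BJ)/def2-SVP in the gas phase. From B3LYP-D3(BJ)/def2-SVP to ωB97X-D/def2-SVP//B3LYP-D3(BJ)/def2-SVP the barrier, counted from the reactant at its lowest located minimum, moves by 0.1 kcal/mol: the two values count as about the same; both barriers are in electronic energy in the gas phase.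

That leaves ωB97X-D/def2-TZVP. On the same geometries we now have a barrier that comes to 1.8 kcal/mol above the reactant at its lowest located minimum, in electronic energy at ωB97X-D/def2-TZVP//B3LYP-D3(BJ)/def2-SVP in the gas phase. Under it goes a -48.6 kcal/mol reaction energy between the reactant and the product, each at its lowest located minimum, in electronic energy at ωB97X-D/def2-TZVP//B3LYP-D3(BJ)/def2-SVP in the gas phase. From B3LYP-D3(BJ)/def2-SVP to ωB97X-D/def2-TZVP//B3LYP-D3(BJ)/def2-SVP the barrier, counted from the reactant at its lowest located minimum, moves by 0.2 kcal/mol: the two values count as about the same; both barriers are in electronic energy in the gas phase.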